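The bonds to be made and broken stand on the labelled reaction `C[CH:6]([OH:4])[O:2][C:3](N)=O>>C[CH:6]=[O:2].N[C:3](=O)[OH:4]`: C3-O4 has to form, C3-O2 and C6-O4 have to break, and C6-O2 rises to a double bond. By its class are meant the steps of two public data sets, computed anew, that share its pattern of bonds formed, broken and changed in order between the same elements.

The reactant is a single molecule, `C[CH:6]([OH:4])[O:2][C:3](N)=O`, a carbamate ester whose ester oxygen O2 is attached to a hemiacetal carbon. C6 carries four substituents: a methyl group, one hydrogen, the hydroxyl oxygen O4 and O2. O2 is the bridge between the two reacting carbons, bonded to C6 on one side and to C3 on the other. C3 is the carbonyl carbon of the carbamate: besides O2 it bears an unsubstituted amino group and a doubly bonded oxygen that carries no label, and neither of these two bonds is on the list of changes. The molecule as drawn has no ring and no formal charge. O4 bears its hydrogen on both sides of the arrow, so no bond to hydrogen is among the changes. At the saddle point the reacting atoms C3, O4, C6 and O2 form a ring of four atoms. The step splits the molecule in two: `C[CH:6]=[O:2]`, acetaldehyde, in which O2 is now the carbonyl oxygen on C6, and `N[C:3](=O)[OH:4]`, carbamic acid, in which O4 is the new hydroxyl oxygen on C3.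

Barriers from the minimum at the reactant end of the path, in electronic energy, in the gas phase, on geometries optimised at B3LYP-D3(BJ)/def2-SVP. 60.8 kcal/mol at M06-2X/def2-TZVP, 56.8 kcal/mol at ωB97M-V/def2-TZVP: this step's barrier moves by -4.0 kcal/mol between the two. That move has a median of -3.6 kcal/mol in its class (112 steps computed alike) and runs from -5.0 kcal/mol to -2.8 kcal/mol in eight of ten: this step lies inside that span. For a next step of this class computed alike: add the class's median to the barrier at M06-2X/def2-TZVP and allow for 1.4 kcal/mol: in eight of ten or more of these steps the sum lay that near the barrier at ωB97M-V/def2-TZVP. For this step the sum is 57.2 kcal/mol and the barrier at ωB97M-V/def2-TZVP 56.8 kcal/mol: 0.4 kcal/mol apart, within the allowance; with nothing added the two barriers lie 4.0 kcal/mol apart; this step is itself among the 112 steps counted.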